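Which bonds have to be made and broken in `COC(=O)C[C:9](=[CH2:5])[N-:6][N+:1]#[C:3]C>>COC(=O)C[C:9]1=[N:6][N:1]=[C:3](C)[CH2:5]1`, and what barrier does this step carry?

The step drawn here, read from left to right, is a 1,5-electrocyclisation of an N-vinyl nitrile imine.

One bond has to be made, C3-C5, and no bond breaks. Three further bonds differ between the two drawings: C9-C5 drops to a single bond, N6-C9 rises to a double bond, and C3-N1 is drawn triple on the left and double on the right.

The reactant is an open chain, and its five reacting atoms run in the line C5, C9, N6, N1, C3. C5 stands at one end of this line as a terminal methylene carbon with two hydrogens, joined by a double bond to C9. C9 has three neighbours: C5, N6 and a side-chain methylene carbon, which leads on to the carbonyl carbon of a methyl ester group. N6 has two neighbours, C9 and N1, and carries a formal negative charge. N1 also has two neighbours, N6 and C3, and carries a formal positive charge. The two formal charges cancel, and the molecule is neutral overall. C3 stands at the other end of the line, with N1 on one side and a methyl group on the other. The ester side chain and the methyl group are drawn unchanged on both sides of the arrow.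

New in the product is a five-membered ring, closed by C3-C5 and built from C3, C5, C9, N6 and N1. C5 is now a ring methylene carbon between C3 and C9, C3 bears the methyl group, C9 bears the ester side chain, and both ring nitrogens are formally neutral.

Counted from the reactant at its lowest located minimum; in this class one molecule passes through the saddle point; all at B3LYP-D3(BJ)/def2-SVP in the gas phase, the geometries and harmonic frequencies too.

Added here is the change in zero-point energy, the energy that a molecule's vibrations keep even at absolute zero.

In electronic energy 18.7 kcal/mol, with zero-point energy 18.0 kcal/mol: this reaction's correction comes to -0.7 kcal/mol.

99 reactions counted for the class: a median correction of -0.7 kcal/mol, four in five between -0.8 kcal/mol and -0.5 kcal/mol.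

Taking 0.7 kcal/mol off the electronic barrier of each of these reactions gave the one with zero-point energy to within 0.2 kcal/mol in at least four cases in five: the margin to keep.

For this reaction the median correction gives 18.0 kcal/mol, the computed barrier 18.0 kcal/mol: a gap of 0.0 kcal/mol, inside the margin.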